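`O=[C:7]1[CH2:3][C@H:4](OC(F)(F)F)[CH2:6]1`

Two ring bonds have to break, C3-C4 and C6-C7, and no bond forms between atoms that start apart. C3-C7 rises to a double bond, and C4-C6 rises to a double bond. The reaction, `O=[C:7]1[CH2:3][C@H:4](OC(F)(F)F)[CH2:6]1>>O=[C:7]=[CH2:3].FC(F)(F)O[CH:4]=[CH2:6]`, starts from a four-membered ring: C7 is the carbonyl carbon, C3 and C6 are the methylene carbons on either side of it, and C4, opposite C7, carries the trifluoromethoxy group. Cutting the two bonds divides the ring into two pairs of carbons. C7 leaves with C3 and the carbonyl oxygen as `C=C=O`, and C4 leaves with C6 and the trifluoromethoxy group as `C=COC(F)(F)F`. The step drawn here, read from left to right, is a [2+2] cycloreversion of a cyclobutanone to a ketene and an alkene.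

How high is the saddle point between `O=C1CC(OC(F)(F)F)C1` and this pair of products? Is there one number for that height? How far does the figure move from one kind of energy to the next, and how far from one level of theory to another, with the geometries left alone?

Unless something else is named, an energy here is an electronic energy at ωB97M-V/def2-TZVP on geometries from B3LYP-D3(BJ)/def2-SVP in the gas phase, and a barrier is counted from the reactant at its lowest located minimum. Counted that way, the calculation gives a 56.7 kcal/mol barrier in electronic energy above the reactant at its lowest located minimum at ωB97M-V/def2-TZVP//B3LYP-D3(BJ)/def2-SVP in the gas phase.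

The bare electronic energy is the starting point for the other kinds. Each vibration of a molecule keeps some energy even in its lowest state, and zero-point energy is the whole of that residual vibrational energy. The saddle point then stands at a 54.5 kcal/mol barrier in electronic energy with zero-point energy above the reactant at its lowest located minimum at ωB97M-V/def2-TZVP//B3LYP-D3(BJ)/def2-SVP in the gas phase. Enthalpy comes next, with a 54.7 kcal/mol barrier in enthalpy above the reactant at its lowest located minimum at ωB97M-V/def2-TZVP//B3LYP-D3(BJ)/def2-SVP in the gas phase. Free energy brings a 54.4 kcal/mol barrier in free energy (harmonic, 1 atm) above the reactant at its lowest located minimum at ωB97M-V/def2-TZVP//B3LYP-D3(BJ)/def2-SVP in the gas phase. A change of standard state alone leaves a 54.4 kcal/mol barrier in free energy (harmonic, 1 M) above the reactant at its lowest located minimum at ωB97M-V/def2-TZVP//B3LYP-D3(BJ)/def2-SVP in the gas phase. A separate treatment of the low modes yields a 54.3 kcal/mol barrier in free energy (low modes after Grimme, 1 atm) above the reactant at its lowest located minimum at ωB97M-V/def2-TZVP//B3LYP-D3(BJ)/def2-SVP in the gas phase, and its counterpart at the other standard state is a 54.3 kcal/mol barrier in free energy (low modes after Grimme, 1 M) above the reactant at its lowest located minimum at ωB97M-V/def2-TZVP//B3LYP-D3(BJ)/def2-SVP in the gas phase.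

The same sequence can be read as shifts on the level that supplied the geometries. Going from electronic energy to electronic energy with zero-point energy at B3LYP-D3(BJ)/def2-SVP in the gas phase lowers the barrier, counted from the reactant at its lowest located minimum, by 2.2 kcal/mol, and going from electronic energy to enthalpy at B3LYP-D3(BJ)/def2-SVP in the gas phase lowers the barrier, counted from the reactant at its lowest located minimum, by 2.0 kcal/mol. Of the free energies, going from electronic energy to free energy (harmonic, 1 atm) at B3LYP-D3(BJ)/def2-SVP in the gas phase lowers the barrier, counted from the reactant at its lowest located minimum, by 2.3 kcal/mol. With the low modes treated apart, going from electronic energy to free energy (low modes after Grimme, 1 atm) at B3LYP-D3(BJ)/def2-SVP in the gas phase lowers the barrier, counted from the reactant at its lowest located minimum, by 2.4 kcal/mol.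

What happens when the kind of energy stays electronic and the level of theory is exchanged? With the saddle point and the minima on both sides kept as optimised at B3LYP-D3(BJ)/def2-SVP, the barrier in electronic energy above the reactant at its lowest located minimum in the gas phase comes to 50.6 kcal/mol at B3LYP-D3(BJ)/def2-SVP, 47.4 kcal/mol at B3LYP-D3(BJ)/def2-TZVP, 52.9 kcal/mol at PBE0-D3(BJ)/def2-TZVP and 56.7 kcal/mol at ωB97M-V/def2-TZVP. Two of these figures can also be stated as shifts against the first of them. Set against B3LYP-D3(BJ)/def2-SVP, B3LYP-D3(BJ)/def2-TZVP//B3LYP-D3(BJ)/def2-SVP lowers the barrier, counted from the reactant at its lowest located minimum, by 3.2 kcal/mol, both in electronic energy in the gas phase. For the other functional, set against B3LYP-D3(BJ)/def2-SVP, PBE0-D3(BJ)/def2-TZVP//B3LYP-D3(BJ)/def2-SVP raises the barrier, counted from the reactant at its lowest located minimum, by 2.3 kcal/mol, both in electronic energy in the gas phase.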